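Which bonds form and which break in `C[C:6]#[N+:2][C-:10](c1ccccc1)[CH:3]=[C:9](C)[CH3:1]>>C/[CH:6]=[N:2]/[C:10](c1ccccc1)=[CH:3]\[C:9](C)=[CH2:1]`, and what is the molecule on each side?

The step drawn here, read from left to right, is a [1,6] shift of hydrogen from a methyl group, cis to the dipole on the far carbon of the vinyl group, to the nitrile carbon of a C-vinyl nitrile ylide, giving a 2-azatriene.

H1-C6 forms and H1-C1 breaks, and H1 passes from C1 to C6. The reactant is the nitrile ylide: the nitrile carbon C6 bears a methyl group, the nitrogen N2 carries the formal positive charge, and C10, the next atom along the chain, carries the formal negative charge. C10 also bears a phenyl group and the vinyl carbon C3. C3 has one hydrogen of its own and is doubly bonded to C9, and C9 bears two methyl groups, one of which is C1, the carbon that holds H1.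

The product is the azatriene, with no formal charge on any atom. In it, C6 bears the former H1 beside its methyl group, and the nitrile triple bond has become a carbon-nitrogen double bond. C1 is now a methylene end with two hydrogens. C1-C9 rises to a double bond, C9-C3 drops to a single bond, and C3-C10 rises to a double bond.

By reaction energy is meant the difference between the reactant and the product, each at its lowest located minimum; the two levels differ in how the energy is computed, not in the structures: the geometries are those of B3LYP-D3(BJ)/def2-SVP; all energies are electronic energies in the gas phase. The reaction energy of this step is -18.6 kcal/mol at B3LYP-D3(BJ)/def2-SVP, -23.3 kcal/mol at ωB97M-V/def2-TZVP; the shift is -4.7 kcal/mol. For this class (166 counted steps), shifts run from -5.5 kcal/mol to -2.6 kcal/mol in eight cases of ten, with a median of -4.0 kcal/mol; this step is among those counted and lies inside that span. Given a further step of the class, the class's rule gives that step's reaction energy at ωB97M-V/def2-TZVP as the one at B3LYP-D3(BJ)/def2-SVP less 4.0 kcal/mol, with a margin of 1.5 kcal/mol, that span's farthest reach from its median; that margin is on the change of level alone. On this step: -18.6 kcal/mol less 4.0 kcal/mol gives -22.6 kcal/mol, against -23.3 kcal/mol at ωB97M-V/def2-TZVP; the two values lie 0.7 kcal/mol apart, inside the margin; if the 4.0 kcal/mol is left out, the gap comes to 4.7 kcal/mol.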